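`N#CC[N:9]=[N+:8]=[N-:1].C[C:5](C)=[CH2:7]>>C[C:5]1(C)[N:1]=[N:8][N:9](CC#N)[CH2:7]1`

`N#CC[N:9]=[N+:8]=[N-:1].CC(=O)N[C:5](C)=[CH2:7]>>CC(=O)N[C@@:5]1(C)[N:1]=[N:8][N:9](CC#N)[CH2:7]1`

Each of the two reactions drawn here, read from left to right, is a 1,3-dipolar cycloaddition of an azide to an alkene.

The single change between the two structures is one group on C5: the methyl member has a methyl group there, the acetamido member an acetamido group, bound to C5 through its nitrogen. C5 carries one further methyl group in both. The alkene of each member is terminal, with C5 doubly bonded to the methylene carbon C7. The azide is the same molecule in both members, azidoacetonitrile: a chain of N9, N8 and N1, with a cyanomethyl group on N9, a formal positive charge on N8 and a formal negative charge on N1. In both reactions two bonds form, N9-C7 and N1-C5, and no bond breaks as drawn. N9-N8 drops to a single bond, and C7-C5 drops to a single bond. The changed group sits directly on C5, an atom that gains a bond. Each product is a five-membered triazoline ring of N9, N8, N1, C5 and C7, with a double bond between N1 and N8 and the cyanomethyl group on N9. In the methyl member's product C5 bears two methyl groups; in the acetamido member's product C5 bears a methyl and an acetamido group and is a stereocentre, drawn as one enantiomer.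

The zero of both barriers is the separated molecules; gaps of 1.0 kcal/mol or less are left uncalled; the kind of energy and the level stay the same throughout: electronic energy, at B3LYP-D3(BJ)/def2-SVP; each structure is the one optimised in the gas phase, with the solvent model added by a single-point calculation. The methyl member's barrier stands at 13.2 kcal/mol and the acetamido member's at 11.4 kcal/mol in the gas phase, a gap of 1.8 kcal/mol with the acetamido member as the lower. For the methyl member the barrier in a conductor-like polarizable continuum model of toluene is 14.3 kcal/mol, for the acetamido member it is 13.1 kcal/mol, a gap of 1.2 kcal/mol with the acetamido member as the lower. Going from the gas phase to the conductor-like model of toluene, the barrier of the methyl member moves by +1.1 kcal/mol, that of the acetamido member by +1.7 kcal/mol; the gap between the two, counted as the acetamido member's barrier less the methyl member's, changes from -1.8 kcal/mol to -1.2 kcal/mol, by 0.6 kcal/mol. With 490 pairs of 505 reactions of this class counted, barriers move by 0.8 kcal/mol in the median, gaps by 0.3 kcal/mol, each taken without its sign; in eight of ten pairs the gap moves by 0.6 kcal/mol at most; where the gap is called in the gas phase, in 278 pairs, the order holds in the conductor-like model of toluene in 253, turns in none and is too close to call in 25; this pair is one of those counted. Should a further pair of this class come up, carry the gap over from the gas phase to the conductor-like model of toluene unchanged and allow 0.6 kcal/mol, which covers eight cases of ten; a single barrier is another matter: its median move, 0.8 kcal/mol, is at least twice the gap's, 0.3 kcal/mol; how true the continuum model is lies outside these numbers. Here the gap moves by 0.6 kcal/mol, which is within the allowance of 0.6 kcal/mol; the acetamido member has the lower barrier in the gas phase and in the conductor-like model of toluene alike: the order holds.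

How often such an estimate holds was counted on some computed cases of the class; for further cases it may hold less often.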